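`C[C@H]1C[C@:1]2(C3CCC3)[N:3]=[N:5][C@H:2]1[N:6]=[N:7]2`

Let us begin with what the drawing gives us. C1 carries a cyclobutyl group and C2 carries a single hydrogen. The carbon next to C2 bears a methyl group, and a methylene links that carbon to C1. So C1 and C2 are bridgeheads, with three bridges between them: N3 and N5 double-bonded to each other, N6 and N7 double-bonded to each other, and the two-carbon bridge with the methyl group. On the board we write `C[C@H]1C[C@:1]2(C3CCC3)[N:3]=[N:5][C@H:2]1[N:6]=[N:7]2>>C[C@H]1C[C:1](C2CCC2)=[N:3][N:5]=[CH:2]1.[N:7]#[N:6]`.

The step drawn here, read from left to right, is a retro-Diels-Alder loss of dinitrogen from the bridged adduct of an azine and an alkene or allene.

We can read the changes off the drawing. C2-N6 and N7-C1 break, and N6 and N7 leave as dinitrogen. C2-N5 and C1-N3 gain double-bond character, N6-N7 rises to a triple bond, and N3-N5 drops to a single bond.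

What should we look for? The forecaster reasoned that the fragmentation would pass through a single transition state with no intermediate. The forecaster argued that fully substituted C1 would carry partial radical or cationic character better than C2. N7-C1 should therefore lengthen first, with C2-N6 lagging. The forecaster thought that a strongly exothermic step should reach its transition state early. The forecaster judged that a concerted loss of dinitrogen should cost less than stepwise homolysis of an azo bridge, and it guessed a figure for the barrier.

Now we walk along the path. What follows is electronic energy at B3LYP-D3(BJ)/def2-SVP in the gas phase, with each barrier counted from the minimum at the reactant end of the path, wherever nothing else is named. Charges are IAO charges and bond orders are Wiberg bond orders in the IAO basis.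

How many stages does the path have? The blind forecast that the path would run in one stage holds: the path has a single stage.

Where does the transition state lie? The transition state comes at 30% of the stretch of the path in which the bonds change. Our eyes go to C2-N6 and N7-C1: the point at 30% of the stretch of the path in which the bonds change has an electronic energy at B3LYP-D3(BJ)/def2-SVP in the gas phase of 9.6 kcal/mol above the minimum at the reactant end of the path, with 1.80 Å for C2-N6 (bond order 0.58), 1.83 Å for N7-C1 (0.53).

How far have the two breaking bonds come there? The blind forecast that the transition state would be early does not hold: early or late is judged here by the bond orders: on average the two breaking bonds have come 43% of their way at the transition state (early under 40%, late over 60%), which makes it central; the place on the way, in per cent of the stretch, is a second measure.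

Do the two bonds change together or one after the other? The blind forecast that N7-C1 would change before C2-N6 along the path does not hold: along the path N7-C1 and C2-N6 change together. Each bond has its own mark on the stretch: C2-N6 is half changed at 36% of the stretch of the path in which the bonds change, and N7-C1 is half changed at 34% of that stretch.

The climb to that saddle comes out as a barrier of 12.8 kcal/mol in electronic energy above the minimum at the reactant end of the path at ωB97M-V/def2-TZVP//B3LYP-D3(BJ)/def2-SVP in the gas phase. The path itself has a barrier of 9.6 kcal/mol in electronic energy above the minimum at the reactant end of the path at B3LYP-D3(BJ)/def2-SVP in the gas phase. The blind forecast of 18.0 kcal/mol for the barrier in electronic energy above the minimum at the reactant end of the path at B3LYP-D3(BJ)/def2-SVP in the gas phase proved 8.4 kcal/mol too high.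

Now we watch N6 on C2 and N7 on C1: the point at 76% of the stretch of the path in which the bonds change has an electronic energy at B3LYP-D3(BJ)/def2-SVP in the gas phase of 10.4 kcal/mol below the minimum at the reactant end of the path, with 2.29 Å for C2-N6 (bond order 0.11), 2.26 Å for N7-C1 (0.10). At 76% of that stretch the path is not yet at its end: the energy there lies 24.2 kcal/mol above the minimum at the product end of the path. For the whole step we have a reaction energy that comes to -34.6 kcal/mol in electronic energy between the minima at the two ends of the path at B3LYP-D3(BJ)/def2-SVP in the gas phase.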